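Which groups sit on the reacting atoms of `CC(C)[S@:3]([S:5][CH3:8])=[O:7]>>[CH2:8]=[S:5].CC(C)[S:3][OH:7]`? S3 bears an isopropyl group and the doubly bonded O7, its configuration is drawn as defined, and its third neighbour is S5. S5 carries the methyl carbon C8, and H8 is one of the three hydrogens on C8.

As drawn, from left to right, this step is a syn elimination of a thiosulfinate over five centres, giving a thiocarbonyl compound and a sulfenic acid.

Which bonds change on the way to `[CH2:8]=[S:5]` and `CC(C)[S:3][OH:7]`? H8-C8 breaks and H8-O7 forms. S5-S3 breaks, which parts the molecule in two. C8-S5 rises to a double bond, and S3-O7 drops to a single bond.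

What does each reacting atom now bear? C8 has two hydrogens and its double bond to S5, which has no other neighbour. O7 is a hydroxyl oxygen on S3.

Geometries from B3LYP-D3(BJ)/def2-SVP; on them electronic energies in the gas phase, barriers from the reactant at its lowest located minimum.

This step's barrier reads 17.7 kcal/mol at B3LYP/def2-SVP and 17.9 kcal/mol at B3LYP-D3(BJ)/def2-SVP, a move by +0.2 kcal/mol. In its class the 96 steps computed alike have a median move of +0.7 kcal/mol; the middle eight tenths reach from +0.1 kcal/mol to +1.9 kcal/mol: this step lies inside that span. The allowance is larger than the size of the class's median move, +0.7 kcal/mol, and carries more weight; the barrier at B3LYP-D3(BJ)/def2-SVP of a next step computed alike is estimated by its barrier at B3LYP/def2-SVP with the class's median added, give or take 1.2 kcal/mol: eight of ten or more of the counted steps lay inside. By themselves this step's two barriers differ by 0.2 kcal/mol; the sum comes to 18.4 kcal/mol with the median, 0.5 kcal/mol away: within the allowance; on this step the median added makes the miss larger, not smaller. This step is itself among the 96 steps counted. The def2-SVP basis is too small for the bonds of oxidised sulfur. B3LYP-D3(BJ)/def2-SVP puts this step's barrier too low: on the same geometries ωB97M-V/def2-TZVP gives 28.2 kcal/mol.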